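In `C=[C:1]1[O:6][C:4](=O)[C@@:9]1(C)C(OC)OC>>C=[C:1]=[O:6].COC(OC)[C:9](C)=[C:4]=O`, two bonds break, C9-C1 and C4-O6, and two others, C9-C4 and O6-C1, each rise to a double bond. The step drawn here, read from left to right, is a [2+2] cycloreversion of a 4-alkylidene beta-lactone to two ketenes.

The reactant `C=[C:1]1[O:6][C:4](=O)[C@@:9]1(C)C(OC)OC` is built on a four-membered ring of C1, O6, C4 and C9: C1 is bonded within the ring to O6 and C9, and C4 to O6 and C9. C1 carries a methylene group outside the ring through a carbon-carbon double bond and has no other substituent. O6 is the ring oxygen and links C1 to C4. C4 carries a carbonyl oxygen outside the ring, and with O6 it makes up the ester linkage of the lactone. C9 is a quaternary carbon, drawn with a defined configuration: beyond its ring bonds to C1 and C4, it bears a methyl group and a dimethoxymethyl group. The methylene group, the carbonyl oxygen, the methyl group and the dimethoxymethyl group all stay attached to the same ring atoms in the products.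

The ring is gone in the products, and its four atoms have parted into two pairs. In the ketene `C=[C:1]=[O:6]`, C1 bears the methylene group and a double bond to O6. In the ketene `COC(OC)[C:9](C)=[C:4]=O`, C4 bears its carbonyl oxygen and a double bond to C9, and C9 bears the methyl group and the dimethoxymethyl group.

Electronic energies in the gas phase, barriers from the reactant at its lowest located minimum; both levels on geometries from B3LYP-D3(BJ)/def2-SVP. The barrier of this step: 48.5 kcal/mol at B3LYP-D3(BJ)/def2-SVP; 43.9 kcal/mol at B3LYP-D3(BJ)/def2-TZVP; the move, -4.6 kcal/mol. The class's own record, 42 steps computed alike: a median move of -4.1 kcal/mol, eight of ten from -4.5 kcal/mol to -3.4 kcal/mol: this step lies under the lower end of that span. A next step of this class computed alike: its barrier at B3LYP-D3(BJ)/def2-SVP plus the class's median, give or take 0.7 kcal/mol, is what to expect at B3LYP-D3(BJ)/def2-TZVP: it held in eight of ten or more of these steps. For this step too the sum came within the allowance: 44.4 kcal/mol, 0.5 kcal/mol from its barrier at B3LYP-D3(BJ)/def2-TZVP; the allowance is the longer of the span's two sides, so a step beyond the span's nearer end can still lie within the allowance; without the median added the miss is 4.6 kcal/mol; this step is itself among the 42 steps counted.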